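`[CH2:7]=[O+:9][O-:3].Fc1ccccc1C[OH:8]`

On the left of this drawing you have a methylene end at C7 and a fluorinated benzyl group at O8: `[CH2:7]=[O+:9][O-:3].Fc1ccccc1C[OH:8]>>Fc1ccccc1C[O:8][CH2:7][O:9][OH:3]`. As drawn, from left to right, this step is an addition of the O-H bond of a single water or alcohol molecule across a carbonyl oxide, computed in the gas phase. What is the partner with the three labelled heavy atoms? It is a chain in which C7 carries two hydrogens and a double bond to O9, O9 bears a formal plus charge, and O3, at the end of the chain, bears a formal minus charge. And the other partner? It is a fluorinated benzyl alcohol: O8 carries H8, and the fluorine stands on the ring carbon next to the one bearing the methylene group. Which bonds are new on the right? Two bonds form: C7-O8 joins the alcohol oxygen to the carbon of the carbonyl oxide, and O3-H8 places the hydrogen on the terminal oxygen. Which bond is gone? One bond breaks: O8-H8 is lost from the alcohol. C7-O9 drops to a single bond, and the formal charges on O9 and O3 are gone. What is the product? It is a single neutral molecule in which O8 is an ether oxygen, and the chain from C7 ends in a hydroperoxide group. The class is one in which two molecules become one; both reaction energies are taken between the separate, relaxed molecules of the two sides, the reactant side's energy being taken off the product side's; the level is B3LYP-D3(BJ)/def2-SVP in the gas phase, for geometries and harmonic frequencies too. For this step the calculation gives a reaction energy of -55.8 kcal/mol in electronic energy and of -52.1 kcal/mol with zero-point energy: its correction is +3.7 kcal/mol. Joining two molecules into one turns part of their free motion into vibrations; each vibration holds zero-point energy even at absolute zero, and the product side carries more of that energy. Leaving the class aside and counting all 22,029 computed steps in which two molecules become one, none larger than 28 non-hydrogen atoms, the middle one of the corrections is +4.5 kcal/mol; four in five stay between +3.4 kcal/mol and +5.6 kcal/mol; for a similar step of a class not counted here: add 4.5 kcal/mol to its electronic reaction energy; margin 1.1 kcal/mol. That margin comes from the classes counted, most of them cycloadditions, and holds less often outside them. Within the class, over 95 counted steps, the correction has its median at +3.7 kcal/mol; +2.9 kcal/mol to +4.9 kcal/mol holds four of five; this step's own correction lies inside that range. With the class known, add 3.7 kcal/mol to a further step's electronic reaction energy to get the one with zero-point energy, with a margin of 1.2 kcal/mol, that range's farthest reach from its median; what the margin covers is the correction's spread, not the error of a reaction energy. For this step the count of molecules alone leads to -51.3 kcal/mol, the calculation to -52.1 kcal/mol: a gap of 0.8 kcal/mol, inside the count's margin of 1.1 kcal/mol. With the class's median, -55.8 kcal/mol plus 3.7 kcal/mol, the estimate for this step, -52.1 kcal/mol, meets the computed value to the tenth; here the class's rule comes nearer.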